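Begin with what the drawings show. The diazo compound `CC[CH:5]=[N+:4]=[N-:8]` bears an ethyl group and a hydrogen on C5, with N4 next to it and N8 at the terminus of the chain. The alkyne `CC(=O)OC[C:1]#[C:6]C` bears a methyl group on C6 and an acetoxymethyl group on C1, and the ester oxygen stands one carbon away from C1.

What must be known at the outset is which atoms can meet. Either alkyne carbon can bond to C5, and the other then bonds to N8. Two bonds form on each route, and a ring of five atoms closes, holding C5, N4, N8, C1 and C6. In both products C5 keeps its ethyl group and its hydrogen, C5-N4 drops to a single bond, and C1-C6 drops from a triple to a double bond. Path 1 is drawn as `CC[CH:5]=[N+:4]=[N-:8].CC(=O)OC[C:1]#[C:6]C>>CC[C@H:5]1[N:4]=[N:8][C:1](COC(C)=O)=[C:6]1C`: C5-C6 and N8-C1 are the new bonds, and the acetoxymethyl group ends up on the ring carbon joined to nitrogen. Path 2 is drawn as `CC[CH:5]=[N+:4]=[N-:8].CC(=O)OC[C:1]#[C:6]C>>CC[C@H:5]1[N:4]=[N:8][C:6](C)=[C:1]1COC(C)=O`: C5-C1 and N8-C6 are the new bonds, and the methyl group takes that place.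

From the structures alone, what should tell the two apart? The forecaster reasoned that the ester group would pull only weakly on C1 through the bonds. It expected that this pull would tilt matters slightly toward path 2. The forecaster argued that the carbon-carbon bond would form ahead of the nitrogen-carbon bond, and that the alkyne substituent meeting C5 would sit close to the ethyl group. It reasoned that the small methyl group would suit that spot, while the acetoxymethyl group should have room at the N8 end. On path 2 the acetoxymethyl group would have to turn its ester away from the incoming diazo compound. The forecaster judged that this placement would count for more than the weak inductive pull. The forecaster expected that path 1 would have the lower barrier.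

Before any energy: here the level is ωB97M-V/def2-TZVP//B3LYP-D3(BJ)/def2-SVP in the gas phase, energies are told in electronic energy and a barrier is measured from the separated molecules, save where something else is named. The blind forecast that path 1 would have the lower barrier does not hold: the barrier in electronic energy above the separated molecules at ωB97M-V/def2-TZVP//B3LYP-D3(BJ)/def2-SVP in the gas phase on path 2, 13.5 kcal/mol, and that on path 1, 14.1 kcal/mol, are about the same.

Two barriers leave open what the two saddle points look like. The next question concerns the bonds themselves: the bond orders are of Wiberg's kind, in the IAO basis, at B3LYP-D3(BJ)/def2-SVP. How long are the forming bonds on path 1? The optimised structure has C5-C6 at 2.25 Å and N8-C1 at 2.36 Å at the transition state of path 1. How do the two bonds stand as a pair? This structure comes to a synchronicity of 0.83 at the transition state of path 1, and on average the two forming bonds stand at 25% of their change in bond order at the transition state of path 1.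

Path 2 faces the same questions. Its optimised structure has C5-C1 at 2.28 Å and N8-C6 at 2.34 Å at the transition state of path 2. As a pair, these bonds come to a synchronicity of 0.88 at the transition state of path 2, and on average the two forming bonds stand at 25% of their change in bond order at the transition state of path 2.

Where along the path do these saddle points stand? The transition state is early in both paths.

Are the two barriers far enough apart to choose between the paths? The barrier in electronic energy above the separated molecules at ωB97M-V/def2-TZVP//B3LYP-D3(BJ)/def2-SVP in the gas phase of path 1 and that of path 2 lie 0.6 kcal/mol apart, which counts as about the same. Can one path be named from these two barriers? Path 2 and path 1 lie too close to name a winner.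

Do the saddle points differ in bond progress? The mean share of their change in bond order that the two forming bonds have made at the transition state of path 2, 25%, and that at the transition state of path 1, 25%, are about the same. What of the two products, each reached from the same pair of molecules? The reaction energy in electronic energy between the separate, relaxed molecules of the two sides at ωB97M-V/def2-TZVP//B3LYP-D3(BJ)/def2-SVP in the gas phase on path 2, -61.5 kcal/mol, and that on path 1, -62.3 kcal/mol, are about the same. One further pair of barriers remains to be read: the barrier in electronic energy above the separated molecules at B3LYP-D3(BJ)/def2-SVP in the gas phase on path 2, 9.0 kcal/mol, is lower than that on path 1, 10.9 kcal/mol.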